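In `Cl[C:1]1=[CH:9][CH:3]=[CH:7]C1.N#C/[CH:4]=[CH:2]/Cl>>N#C[C@@H:4]1[C@H:7]2C[C@:1](Cl)([CH:9]=[CH:3]2)[C@H:2]1Cl` no bond has to break outright; C1-C2 forms, and C7-C4 forms. As drawn, from left to right, this step is a Diels-Alder reaction. The diene is a chlorinated cyclopentadiene: a five-membered ring in which C1 and C9 share one double bond and C3 and C7 share the other, with a methylene group closing the ring between C7 and C1. The ends of the diene are C1 and C7; C1 bears the chlorine atom and C7 a hydrogen atom. The dienophile is an open-chain alkene with its double bond between C2 and C4. C2 bears a chlorine atom and a hydrogen atom, C4 a cyano group and a hydrogen atom, and the chlorine atom and the cyano group stand trans across the double bond as drawn. C1-C9 drops to a single bond, C3-C7 drops to a single bond, C9-C3 rises to a double bond, and C2-C4 drops to a single bond. At the saddle point the reacting atoms form a ring of six atoms, endo with the cyano group as reference. The product is bicyclic, with a new six-membered ring that the methylene group bridges between C1 and C7; C1 is now a quaternary carbon bearing chlorine. The two barriers are taken from the separated molecules; one level serves throughout, B3LYP-D3(BJ)/def2-SVP, for geometries and harmonic frequencies too; free energies are for ideal gases at 1 atm each, 298.15 K; in this class two molecules meet at the saddle point. To the electronic barrier are added the changes in zero-point energy and thermal enthalpy and the entropy term, which is minus the temperature times the change in entropy. This step's barrier is 10.9 kcal/mol in electronic energy and 26.2 kcal/mol in free energy: a correction of +15.3 kcal/mol. Two molecules become one unit at the saddle point, so free motion turns into vibration: the entropy term alone comes to +14.3 kcal/mol. Over 3,917 counted steps of the class: a median correction of +15.0 kcal/mol, +14.2 kcal/mol to +15.8 kcal/mol for four in five; this step's correction lies inside that range. With 15.0 kcal/mol added, the electronic barrier met the barrier in free energy within 0.8 kcal/mol in at least four of five counted steps; the same serves for a further step of the class. Applied here the rule yields 25.9 kcal/mol, the calculation 26.2 kcal/mol; that leaves 0.3 kcal/mol, which is inside the margin.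

How often such an estimate holds was counted on some computed cases of the class; for further cases it may hold less often.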